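How far off was a forecast made from nothing but the structures of this step?

Let us begin with what the forecaster could see, and what it could not. It saw the drawn reaction, `O=c1c(C[N:5](CCC[CH2:9][Br:1])[C@@H](CO)c2ccccc2)coc2cccc(OCC3CCCCC3)c12>>O=c1c(C[N+:5]2([C@@H](CO)c3ccccc3)CCC[CH2:9]2)coc2cccc(OCC3CCCCC3)c12.[Br-:1]`, and the two bonds that change, N5-C9 and C9-Br1. It saw no number from any calculation. In kind, the step is a displacement of bromide by an amine of the same chain, which closes a ring. You can read the essentials off the drawing as well. In the reactant N5 is a neutral nitrogen carrying a chain of four carbons, and C9 at the far end of that chain bears the bromine. The product holds a five-membered ring containing a positively charged nitrogen, and bromide stands beside it as an anion.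

The forecaster reasoned that charge separation in the gas phase would be costly and would dominate the barrier. It reasoned that only the attraction within the nascent ion pair would hold the energy down. Several aids were expected to help. The tether should freeze only a few rotors, and that should keep the entropy cost small. The forecaster judged the nitrogen a fairly good nucleophile. It assumed that the hydroxyl group would stabilise the departing bromide through a weak contact. The forecaster concluded that these aids would offset part of the cost of the charge separation. For the geometry it expected a late transition state. The carbon-bromine bond should be well stretched, and the new nitrogen-carbon bond should be largely formed.

Now to the calculation. Energies and structures were produced by OrbMol v2 (a neural network potential). The measure is gas-phase free energy (298 K and 1 atm, low modes after Grimme), from the minimum on the reactant side. For the climb in this step, the calculation returns a 25.6 kcal/mol barrier. The blind guess of 22.0 kcal/mol for the barrier came out 3.6 kcal/mol too low. Next comes a reaction energy of -5.4 kcal/mol, between the path's two minima, the products staying together as an ion pair. A single initial conformer lies behind the barrier.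

Let us look at the geometry. Wiberg bond orders were computed with GFN2-xTB. Take N5-C9, the bond that closes the ring. The optimised structures give an N5-C9 separation of 1.52 Å at the end of the path. Beside that figure stands an N5-C9 distance of 2.07 Å at the saddle, with a bond order of 0.31 for N5-C9. The forecast of 2.05 Å for N5-C9 came out 0.02 Å too short.

Now take C9-Br1, the bond that breaks. The computed structures have C9-Br1 measuring 1.95 Å at the reactant end of the path. Opposite that figure stands a C9-Br1 distance of 2.49 Å at the transition state, with a bond order of 0.56 for C9-Br1. The forecast of 2.60 Å for C9-Br1 was 0.11 Å too long. Taken together, the distances and bond orders put the transition state earlier than forecast, with the new bond less fully formed. The potential stands in for ωB97M-V in def2-TZVPD.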